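Bonds to make and break, read off the labels of `FC(F)[c:4]1nc[cH:3][n:6][n:9]1.COc1ccc([C:8]#[CH:2])cc1>>COc1ccc(-[c:8]2[cH:3]cn[c:4](C(F)F)[cH:2]2)cc1.[N:6]#[N:9]`: C4-C2 and C3-C8 form, C4-N9 and N6-C3 break.

The step drawn here, read from left to right, is a Diels-Alder reaction of a triazine or pyridazine with an alkyne in which dinitrogen leaves in the same kinetic step. From the saddle point the path followed at this level leads down to the aromatic ring and dinitrogen and passes the bicyclic adduct's geometry without stopping at a minimum.

The left-hand molecule is a triazine, a six-membered ring holding three nitrogens: N6 and N9 are bonded to each other, and a third, unlabelled nitrogen stands next to C4. C4 lies between N9 and that third nitrogen and bears the difluoromethyl group. C3 lies next to N6 and carries a hydrogen, and its other ring neighbour is an unlabelled carbon. C4 and C3 stand opposite each other across the ring. The partner is a terminal alkyne: C2 carries a hydrogen, and C8 carries a benzene ring with a methoxy group para to the alkyne. The alkyne's two carbons span C4 and C3, with the hydrogen-bearing end on the difluoromethyl carbon. N6 and N9 leave as the dinitrogen molecule, and N9-N6 is its triple bond. New in the other product is a six-membered pyridine ring with a single nitrogen, and the alkyne's C2-C8 is a ring bond there. In that ring C4 bears the difluoromethyl group, C8 the methoxyphenyl ring, and C2 and C3 a hydrogen each.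

Geometries from B3LYP-D3(BJ)/def2-SVP; on them electronic energies in the gas phase, barriers from the separated molecules. At B3LYP-D3(BJ)/def2-SVP this step's barrier is 15.9 kcal/mol, at ωB97M-V/def2-TZVP 21.2 kcal/mol: a move by +5.3 kcal/mol. Eight of ten of the 296 steps of its class computed alike show a move between +3.0 kcal/mol and +6.4 kcal/mol, with a median of +4.1 kcal/mol: this step lies inside that span. Take the barrier at B3LYP-D3(BJ)/def2-SVP of a next step computed alike and add the median of its class; the barrier at ωB97M-V/def2-TZVP should lie within 2.3 kcal/mol of that: among the steps counted the allowance covered eight of ten or more. Before anything is added, this step's two barriers stand 5.3 kcal/mol apart; with the median added the sum reads 20.0 kcal/mol and misses by 1.2 kcal/mol: within the allowance. This step does not belong to the 296 steps counted.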